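So if all you have is the drawing of this step, how close can you get to its barrier and to the look of its transition state?

Let us take it slowly. The forecaster saw the two structures, the bonds that change and what was asked, and it saw no number of the calculation. It had no energy, no length and no charge to lean on. You get the same view. Here is the step as drawn: `C[C:3]#[N+:5][CH2-:8].C/[CH:1]=[CH:4]\C(F)(F)F>>C[C:3]1=[N:5][CH2:8][C@H:1](C)[C@@H:4]1C(F)(F)F`.

The step drawn here, read from left to right, is a 1,3-dipolar cycloaddition of a nitrile ylide to an alkene.

Partner A is `[CH2-:8][N+:5]#[C:3]C`, which bears C3, N5 and C8, and partner B is `C/[CH:1]=[CH:4]\C(F)(F)F`, which bears C1 and C4.

Read the drawing atom by atom. C3 and C8 are the two ends of partner A, with N5 between them. Partner B has C1 and C4 joined by its double bond, a methyl group on C1 and a trifluoromethyl group on C4. Two bonds form, C3-C4 and C8-C1. The product holds a five-membered ring.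

Now follow the reasoning from those structures. The forecaster reasoned that partner A would be strongly nucleophilic and, probably mistakenly, that it would carry its largest orbital coefficient on C8; in such a nitrile ylide the largest HOMO coefficient usually lies on the nitrile carbon, C3. It reasoned that the trifluoromethyl group would make C1 the better acceptor for a nucleophile. It thought that C4 would carry the larger coefficient for bonding to C3. The forecaster concluded that C8-C1 should be the shorter of the two forming bonds at the saddle point. The forecaster argued that a very reactive partner A and the trifluoromethyl group should both help the barrier. It reasoned that the methyl group on C1 and the trifluoromethyl group on C4 would hinder the approach of partner A. It argued that bending partner A should cost energy as well. The forecaster concluded that the barrier above the complex should come from a balance of these terms. The forecaster judged that the saddle point should come early, with the forming bonds still long.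

Now open the calculation and take one item at a time. What follows is electronic energy with zero-point energy at ωB97M-V/def2-TZVP on geometries from B3LYP-D3(BJ)/def2-SVP in the gas phase, with each barrier counted from the complex of the two partners, wherever nothing else is named.

In the calculation the saddle point of this step shows a single imaginary frequency of 259i cm-1. Start with its geometry. The optimised structure has a C3-C4 distance of 2.46 Å at the transition state. The forecast of 2.45 Å for C3-C4 came out 0.01 Å too short, which counts as a hit. The other forming bond shows a C8-C1 distance of 2.54 Å. The forecast of 2.20 Å for C8-C1 came out 0.34 Å too short. The guess that C8-C1 would be the shorter of the two forming bonds did not hold. For scale, compare a C3-C4 distance of 1.53 Å at the product end of the path and a C8-C1 distance of 1.55 Å.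

Next comes the question of where on the path the saddle point stands. The charges are IAO charges and the bond orders are of Wiberg's kind, in the IAO basis, at B3LYP-D3(BJ)/def2-SVP. The two forming bonds carry a bond order of 0.19 for C3-C4 at the transition state and a bond order of 0.22 for C8-C1. At the transition state, C8-C1 and C3-C4 are about equally far along. The two forming bonds have made 21% of their change in bond order on average at the transition state. The blind forecast that the transition state would be early holds: the saddle point is early.

Look at the electrons now. Turning to the orbitals of the two partners, the gap from the HOMO of partner A to the LUMO of partner B at B3LYP-D3(BJ)/def2-SVP, 4.6 eV, is smaller than the gap from the HOMO of partner B to the LUMO of partner A at B3LYP-D3(BJ)/def2-SVP, 7.6 eV. As for charge, partner A has given up 0.16 e of charge at the transition state, and partner B has taken up 0.16 e of charge at the transition state.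

The price of reshaping the partners comes next: the electronic distortion energy of partner A at B3LYP-D3(BJ)/def2-SVP in the gas phase, 9.4 kcal/mol, is larger than that of partner B, 4.2 kcal/mol. Set against it stands an electronic interaction energy of -15.3 kcal/mol between the two distorted partners at the transition state at B3LYP-D3(BJ)/def2-SVP in the gas phase.

Over the whole step, the energy comes out as a -69.5 kcal/mol reaction energy at ωB97M-V/def2-TZVP//B3LYP-D3(BJ)/def2-SVP in the gas phase, in electronic energy with zero-point energy, between the minima at the two ends of the path.

That leaves the climb itself. One set of structures, the saddle point and the minima on both sides as optimised at B3LYP-D3(BJ)/def2-SVP, gives a barrier in electronic energy with zero-point energy above the complex of the two partners in the gas phase of 5.2 kcal/mol at B3LYP-D3(BJ)/def2-SVP, 5.0 kcal/mol at B3LYP-D3(BJ)/6-31G(d), 3.8 kcal/mol at PBE0-D3(BJ)/def2-SVP, 6.6 kcal/mol at ωB97X-D/def2-SVP and 6.9 kcal/mol at ωB97M-V/def2-TZVP. The blind forecast of 11.0 kcal/mol for the barrier in electronic energy with zero-point energy above the complex of the two partners at ωB97M-V/def2-TZVP//B3LYP-D3(BJ)/def2-SVP in the gas phase came out 4.1 kcal/mol too high.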